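Let us begin with what our forecaster could see: the structures, the bonds that change and the question asked; it could see no number from the calculation. You have the same view here: `C1(=O)N[c:4]2[cH:6][c:9](ccc2OC1)C1[C@@H](C)CC(NN=1)=O.[CH3:7]>>C1OC2=CC=[C:9]([C@H:6]([C:4]2NC1=O)[CH3:7])C1[C@H](CC(NN=1)=O)C`

The drawing shows an addition of a small carbon radical to a ring carbon of a six-membered aromatic ring.

Now read the labels with me. C6 is the ring carbon that bears a hydrogen, and it lies between C4 and C9. C4 carries a ring nitrogen. C9 carries the carbon of a carbon-nitrogen double bond in the second ring. The methyl carbon is C7, and the new bond is C6-C7.

How high should the climb be? The forecaster assumed a small radical of nearly neutral polarity with a slight nucleophilic character. It reasoned that the substituents should bring the barrier below the value for plain benzene. The forecaster expected the unpaired electron of the adduct to spread over C9 and C4. It thought the conjugated hydrazone on C9 would be the strongest stabilising feature. The lactam nitrogen on C4 should add some help, though the forecaster judged its lone pair to be partly tied up. The two neighbours of C6 would cost only a small penalty, since the forecaster pictured the radical coming in from above the ring plane. Twisting of the hydrazone ring might limit part of the benefit. The forecaster concluded that the barrier should sit a little below the benzene value. And how far apart should C6 and C7 be at the saddle point? The forecaster expected a long forming bond, since it thought of this as an early addition.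

Now turn to the calculation.

Geometries and energies were obtained with OrbMol v2, a neural network potential.

Numbers mean gas-phase electronic energy, measured from the isolated molecules.

What separates the two sides in energy? The calculation reports a -23.1 kcal/mol reaction energy, between the separate, relaxed molecules of both sides. And how high is the climb? The step faces a barrier of 5.2 kcal/mol. The blind forecast of 6.0 kcal/mol for the barrier was 0.8 kcal/mol too high. One starting conformer lies behind the barrier.

What about the geometry? Around C6 you find C4-C6 measuring 1.38 Å at the path's start beside C9-C6 at 1.40 Å at the reactant end of the path. Opposite these stand C4-C6 measuring 1.49 Å at the path's product end and C9-C6 measuring 1.51 Å at the path's end, along with C6-C7 measuring 1.55 Å at the product end. Now go to the top of the barrier, where you read C4-C6 measuring 1.40 Å in the transition structure and C9-C6 measuring 1.42 Å in the transition structure. The forming bond completes that picture, with C6-C7 of length 2.24 Å in the transition structure. The forecast of 2.28 Å for C6-C7 turned out 0.04 Å too long. The potential imitates ωB97M-V with def2-TZVPD. One shift fitted to DFT on similar steps raised the energy of the separated reactants by four tenths of a kcal/mol.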